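`CO[c:8]1[cH:7][cH:9]o[cH:4]1.c1csc([CH:5]=[O:3])c1`

Two bonds have to be made here: C4-C5 forms and C9-O3 forms. Nothing is broken outright; the other changes are shifts of bond order within the two partners. The furan `CO[c:8]1[cH:7][cH:9]o[cH:4]1` carries a methoxy group on C8, and C4 and C9 are the two ring carbons next to the ring oxygen. The aldehyde `c1csc([CH:5]=[O:3])c1` offers its carbonyl group, C5 bearing the thiophene ring and O3 at the other end. As the new bonds close, C4-C8 drops to a single bond, C7-C9 drops to a single bond, C5-O3 drops to a single bond, and C8-C7 rises to a double bond. What comes out is the bridged bicycle `CO[C:8]1=[CH:7][C@H:9]2O[C@@H:4]1[C@@H:5](c1cccs1)[O:3]2`, with the methoxy group now on a plain ring alkene. At the saddle point the reacting atoms form a ring of six atoms, and the approach is endo.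

A barrier quoted for such a step always belongs to some level of theory. How high is this one, and how does the number differ when other levels are applied as single points to the same set of optimised structures? For all that comes next, the level is B3LYP-D3(BJ)/def2-SVP in the gas phase and the energies are given in electronic energy, unless something else is named; a barrier is counted from the separated molecules.

The shifts come before the barriers. One of the other levels is the geometry's own with its dispersion term left out, and at B3LYP-D3(BJ)/def2-SVP, in electronic energy, the D3(BJ) dispersion term lowers the barrier, counted from the separated molecules, by 9.7 kcal/mol. Next in line is a level with another functional and another basis set: going from B3LYP-D3(BJ)/def2-SVP to ωB97X-D/6-311+G(d,p)//B3LYP-D3(BJ)/def2-SVP, in electronic energy in the gas phase, raises the barrier, counted from the separated molecules, by 2.0 kcal/mol. For the remaining level, going from B3LYP-D3(BJ)/def2-SVP to ωB97M-V/def2-TZVP//B3LYP-D3(BJ)/def2-SVP, in electronic energy in the gas phase, moves the barrier, counted from the separated molecules, by 0.7 kcal/mol, which counts as about the same.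

Now the barriers themselves. The starting point is a barrier of 19.1 kcal/mol in electronic energy above the separated molecules at B3LYP-D3(BJ)/def2-SVP in the gas phase. With the dispersion term left out, the calculation finds a barrier of 28.8 kcal/mol in electronic energy above the separated molecules at B3LYP/def2-SVP//B3LYP-D3(BJ)/def2-SVP in the gas phase. The next single point yields a barrier of 21.1 kcal/mol in electronic energy above the separated molecules at ωB97X-D/6-311+G(d,p)//B3LYP-D3(BJ)/def2-SVP in the gas phase. The remaining one comes out as a barrier of 19.8 kcal/mol in electronic energy above the separated molecules at ωB97M-V/def2-TZVP//B3LYP-D3(BJ)/def2-SVP in the gas phase.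

What does the bicycle cost or repay relative to the two free partners? The geometry's own level has a reaction energy of 3.5 kcal/mol in electronic energy between the separate, relaxed molecules of the two sides at B3LYP-D3(BJ)/def2-SVP in the gas phase. Leaving out the dispersion term leads to a reaction energy of 12.7 kcal/mol in electronic energy between the separate, relaxed molecules of the two sides at B3LYP/def2-SVP//B3LYP-D3(BJ)/def2-SVP in the gas phase. Then comes a reaction energy of 1.5 kcal/mol in electronic energy between the separate, relaxed molecules of the two sides at ωB97X-D/6-311+G(d,p)//B3LYP-D3(BJ)/def2-SVP in the gas phase. The series closes with a reaction energy of -1.8 kcal/mol in electronic energy between the separate, relaxed molecules of the two sides at ωB97M-V/def2-TZVP//B3LYP-D3(BJ)/def2-SVP in the gas phase.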